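`COC(=O)C[C@@:6]1([Cl:1])[N:3]=[N:2]1`

Chlorine Cl1 and a methylene group sit on C6 of the reactant in `COC(=O)C[C@@:6]1([Cl:1])[N:3]=[N:2]1>>COC(=O)C[C:6][Cl:1].[N:3]#[N:2]`, and that methylene group carries a methyl ester. The step drawn here, read from left to right, is a loss of dinitrogen from a diazirine to a carbene. The ring of the reactant is three-membered: C6, N3 and N2, with a double bond between the two nitrogens, neither of which bears a substituent. C6 has no hydrogen, its four bonds going to Cl1, the methylene carbon, N3 and N2. Two bonds break, C6-N3 and C6-N2, both at C6, and the ring opens. What is new in the product is a carbene carbon C6 with two bonds, to Cl1 and to the methylene carbon, and a separate dinitrogen molecule in which N3 and N2 share a triple bond. Geometries from B3LYP-D3(BJ)/def2-SVP; on them electronic energies in the gas phase, barriers from the reactant at its lowest located minimum. 35.0 kcal/mol at B3LYP-D3(BJ)/def2-SVP, 35.7 kcal/mol at ωB97M-V/def2-TZVP: this step's barrier moves by +0.7 kcal/mol between the two. For that change the class's median is +1.5 kcal/mol over 57 steps computed alike; eight of ten lie between -0.2 kcal/mol and +2.7 kcal/mol; this step lies inside that span. The class's median move, +1.5 kcal/mol, is smaller than the allowance, so it is the allowance that counts; what carries over to a next step computed alike is the barrier at B3LYP-D3(BJ)/def2-SVP plus the class's median, with an allowance of 1.7 kcal/mol, as an estimate of the barrier at ωB97M-V/def2-TZVP: in the class itself that held for eight of ten or more of the steps. Taken as it is, this step's barrier at B3LYP-D3(BJ)/def2-SVP misses the one at ωB97M-V/def2-TZVP by 0.7 kcal/mol; the sum with the median, 36.5 kcal/mol, is 0.8 kcal/mol off, within the allowance; for this one step adding the median widens the miss. This step is itself among the 57 steps counted.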